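`C[C:3](=[O:8])[O:1][C@@H:9](C=O)[CH2:4]C(F)(F)F`

C9 carries the ester oxygen O1, an aldehyde group and one hydrogen. Its neighbour C4 carries H4, a second hydrogen and a trifluoromethyl group. O1 leads on to C3, which bears a methyl group and the carbonyl oxygen O8. The step as drawn is `C[C:3](=[O:8])[O:1][C@@H:9](C=O)[CH2:4]C(F)(F)F>>C[C:3]([OH:8])=[O:1].O=C/[CH:9]=[CH:4]/C(F)(F)F`.

The step drawn here, read from left to right, is an ester pyrolysis (syn elimination of an acid from a carboxylic or carbonic ester).

H4-O8 forms. H4-C4 and C9-O1 break. C4-C9 rises to a double bond, O1-C3 rises to a double bond, and C3-O8 drops to a single bond. At the transition state, the reacting atoms H4, O8, C3, O1, C9 and C4 form a ring of six atoms.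

The forecaster reasoned that the aldehyde group would strongly disfavour positive charge at C9. It reasoned that the trifluoromethyl group would make H4 markedly acidic and would stabilise negative character on C4. Both effects should push the mechanism toward the carbanion-like end. H4 should then pass to O8 ahead of the cleavage of C9-O1. A single saddle point with no intermediate was expected, and the forecaster expected a transition state roughly midway along the path. The forecaster reasoned that the barrier would be high because H4-C4 and C9-O1 would both have to weaken in a cyclic arrangement. It reasoned that the acidic H4 and the conjugation of the emerging double bond would lower that barrier somewhat. The aldehyde group was thought to raise the cost of loosening C9-O1.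

For the discussion of the path, energies are given in electronic energy at B3LYP-D3(BJ)/def2-SVP in the gas phase and a barrier is counted from the minimum at the reactant end of the path, unless something else is named. Likewise, the charges are IAO charges and the bond orders are of Wiberg's kind, in the IAO basis.

The atoms to watch along the path are H4, O8 and C9. At 3% of the stretch of the path in which the bonds change, the electronic energy at B3LYP-D3(BJ)/def2-SVP in the gas phase is 18.3 kcal/mol above the minimum at the reactant end of the path, with H4-O8 at 1.82 Å (bond order 0.04), H4-C4 at 1.09 Å (0.87), C9-O1 at 1.53 Å (0.87).

Where does the transition state lie? The transition state is reached at 58% of the stretch of the path in which the bonds change. Around H4 and C9, at 58% of the stretch of the path in which the bonds change, the electronic energy at B3LYP-D3(BJ)/def2-SVP in the gas phase is 46.7 kcal/mol above the minimum at the reactant end of the path, with H4-O8 at 1.24 Å (bond order 0.42), H4-C4 at 1.37 Å (0.41), C9-O1 at 1.92 Å (0.42). On the position of this saddle point, the blind forecast that the transition state would be central holds: the three forming and breaking bonds have made 55% of their change in bond order at the transition state, on average: by that measure (under 40% early, over 60% late) it is central; where it lies on the way, in per cent of the stretch, is another measure.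

Do the three bonds change together or one after the other? H4-O8 has made half of its change by 57% of the stretch of the path in which the bonds change; H4-C4 has made half of its change by 56% of that stretch; C9-O1 has made half of its change by 56% of that stretch. At the saddle point, H4-C4 and H4-O8 are about equally far along at the transition state, and H4-C4 and C9-O1 are about equally far along at the transition state. Concerning the sequence, the blind forecast that H4-O8 would change before C9-O1 along the path stays open: the calculation does not settle it. The forecast that the path would run in one stage holds: the path runs in one stage.

How high is the barrier? The calculation gives a barrier that comes to 50.9 kcal/mol in electronic energy above the minimum at the reactant end of the path at ωB97M-V/def2-TZVP//B3LYP-D3(BJ)/def2-SVP in the gas phase. Beside it stands a barrier that comes to 46.7 kcal/mol in electronic energy above the minimum at the reactant end of the path at B3LYP-D3(BJ)/def2-SVP in the gas phase. The blind forecast of 42.0 kcal/mol for the barrier in electronic energy above the minimum at the reactant end of the path at B3LYP-D3(BJ)/def2-SVP in the gas phase was 4.7 kcal/mol too low.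

At 58% of the stretch of the path in which the bonds change, the path is not yet at its end: the energy there lies 36.7 kcal/mol above the minimum at the product end of the path. The step has a 10.0 kcal/mol reaction energy in electronic energy between the minima at the two ends of the path at B3LYP-D3(BJ)/def2-SVP in the gas phase.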